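`N#C[C:8]#[N+:1][O-:7].O=S(=O)(c1ccc(Cl)cc1)[C:2]#[N:3]`

Let us put on the board the two bonds that have to be made, C8-N3 and O7-C2, and the whole step as drawn: `N#C[C:8]#[N+:1][O-:7].O=S(=O)(c1ccc(Cl)cc1)[C:2]#[N:3]>>N#C[c:8]1[n:1][o:7][c:2](S(=O)(=O)c2ccc(Cl)cc2)[n:3]1`. No bond is drawn as broken, and every atom of the two molecules on the left stands in the one molecule on the right.

On the left we have `N#C[C:8]#[N+:1][O-:7]`. Its C8 carries a cyano group and is joined by a triple bond to N1, and N1 carries O7, with a formal plus charge on N1 and a formal minus charge on O7. The other molecule is `[N:3]#[C:2]S(=O)(=O)c1ccc(Cl)cc1`. Its C2 is joined by a triple bond to N3, and on its other side C2 is bonded to the sulfur of a sulfonyl group. That sulfur also carries a benzene ring with a chlorine atom opposite the sulfur.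

On the right stands `N#C[c:8]1[n:1][o:7][c:2](S(=O)(=O)c2ccc(Cl)cc2)[n:3]1`, where C8, N1, O7, C2 and N3 make up a ring of five atoms. The cyano group stays on C8 and the sulfonyl group stays on C2. O7 now sits on C2 and N3 sits on C8, so the ring closes at both ends of the two partners. C8-N1 and N3-C2, triple as drawn on the left, are ring bonds on the right.

The step drawn here, read from left to right, is a 1,3-dipolar cycloaddition of a nitrile oxide to a cyano group.

We have two questions for this path, one on the transition state and one on the two new bonds. First we fix our conventions for the board: energies are given in electronic energy at B3LYP-D3(BJ)/def2-SVP in the gas phase and a barrier is counted from the complex of the two partners, unless something else is named. Likewise, the bond orders are of Wiberg's kind, in the IAO basis and the charges are IAO charges.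

Where on the way does the transition state lie? The transition state comes at 29% of the stretch of the path in which the bonds change. How far have the bond changes come there? Judged by how far the bond changes have come at the transition state, 22% on average (under 40% early, over 60% late), the transition state is early; the per cent of the stretch says where it lies on the way, which is another measure. And how high is that saddle point? The climb to it comes out as a 16.7 kcal/mol barrier in electronic energy above the complex of the two partners at B3LYP-D3(BJ)/def2-SVP in the gas phase. Right beside that stands an 18.3 kcal/mol barrier in electronic energy above the complex of the two partners at ωB97M-V/def2-TZVP//B3LYP-D3(BJ)/def2-SVP in the gas phase.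

Now the second question: do C8-N3 and O7-C2 change together, or one after the other? Along the path O7-C2 lags behind C8-N3. Bond by bond, C8-N3 has made half of its change by 46% of the stretch of the path in which the bonds change, and O7-C2 has made half of its change by 65% of that stretch. Along the path the bonds change in one stage.

Next we look at the distances C8-N3 and O7-C2 on the board: at 52% of the stretch of the path in which the bonds change, the electronic energy at B3LYP-D3(BJ)/def2-SVP in the gas phase is 7.8 kcal/mol above the complex of the two partners, with C8-N3 at 1.73 Å (bond order 0.71), O7-C2 at 2.03 Å (0.44). We keep our eyes on the same two atom pairs, C8 with N3 and O7 with C2, and read them once more: at 100% of that stretch the energy is -37.8 kcal/mol, with C8-N3 at 1.40 Å (bond order 1.18), O7-C2 at 1.41 Å (1.07).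

From the point at 100% of that stretch the energy has 7.8 kcal/mol yet to fall to the minimum at the product end of the path. The calculation gives a reaction energy of -45.6 kcal/mol in electronic energy between the minima at the two ends of the path at B3LYP-D3(BJ)/def2-SVP in the gas phase.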